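Notes to self on a pair of alcohol fragmentations. Start with the drawn structures. The ethyl member is `CC[CH:4]([OH:6])[CH2:8][CH3:5]` and goes by `CC[CH:4]([OH:6])[CH2:8][CH3:5]>>CC[CH:4]=[O:6].[CH2:5]=[CH2:8].[H][H]`; the hydrogen member is `[OH:6][CH2:4][CH2:8][CH3:5]` and goes by `[OH:6][CH2:4][CH2:8][CH3:5]>>[CH2:5]=[CH2:8].[O:6]=[CH2:4].[H][H]`. The varied group sits directly on C4, an atom of the reacting set: C4 carries the hydroxyl oxygen O6 and is bonded to C8. In both members the C4-C8 bond breaks, C5-H5 breaks, O6-H6 breaks, and H6-H5 forms as dihydrogen. The reacting atoms form a ring of six atoms at the transition state. The ethene and dihydrogen fragments are drawn alike in both; only the carbonyl fragment differs, `CCC=O` against `C=O`.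

What one would expect from the structures alone: the forecaster reasoned that C4 would give up electron density toward the departing C8 fragment while building double-bond character to O6. It reasoned that an alkyl group on C4 should support both developments. The forecaster argued that the substituted aldehyde should be better stabilised relative to its alcohol than the unsubstituted carbonyl product. It thought that part of this stabilisation would already be felt at the transition state. The forecaster therefore expected the ethyl member to have the lower barrier.

Convention for the energies: what follows is electronic energy at ωB97M-V/def2-TZVP on geometries from B3LYP-D3(BJ)/def2-SVP in the gas phase wherever nothing else is named, with each barrier counted from the minimum at the reactant end of the path. On the ordering of the two, the blind forecast that the ethyl member would have the lower barrier holds: the barrier in electronic energy above the minimum at the reactant end of the path at ωB97M-V/def2-TZVP//B3LYP-D3(BJ)/def2-SVP in the gas phase for the hydrogen member, 92.1 kcal/mol, is higher than that for the ethyl member, 90.3 kcal/mol. The step from one member to the other: the barrier in electronic energy above the minimum at the reactant end of the path at ωB97M-V/def2-TZVP//B3LYP-D3(BJ)/def2-SVP in the gas phase of the ethyl member lies 1.8 kcal/mol below that of the hydrogen member. The blind forecast of 3.0 kcal/mol for the gap by which the ethyl member would lie below the other, both barriers taken in electronic energy above the minimum at the reactant end of the path at ωB97M-V/def2-TZVP//B3LYP-D3(BJ)/def2-SVP in the gas phase, came out 1.2 kcal/mol too large, which counts as a hit.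

Now the transition states, bond by bond. The group stands on C4. The bond to ask about next is the one from C4 to C8: C8-C4 at the transition state of the hydrogen member, 2.23 Å, and C4-C8 at the transition state of the ethyl member, 2.24 Å, are about the same. O6 is also attached to C4, and for its bond to hydrogen O6-H6 at the transition state of the hydrogen member, 1.40 Å, and that bond at the transition state of the ethyl member, 1.39 Å, are about the same. Moving round the ring away from the substituent, C5-H5 at the transition state of the hydrogen member, 1.62 Å, and that bond at the transition state of the ethyl member, 1.62 Å, are about the same. For the new dihydrogen contact, H5-H6 at the transition state of the hydrogen member, 0.88 Å, and H6-H5 at the transition state of the ethyl member, 0.89 Å, are about the same.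

How far have the bonds changed? For reference, the bond orders are of Wiberg's kind, in the IAO basis, at B3LYP-D3(BJ)/def2-SVP. In the optimised saddle points the mean share of their change in bond order that the four forming and breaking bonds have made at the transition state of the hydrogen member, 65%, and that at the transition state of the ethyl member, 64%, are about the same. As for evenness, the synchronicity at the transition state of the hydrogen member, 0.96, and that at the transition state of the ethyl member, 0.96, are about the same. Within each member, C5-H5 and O6-H6 are about equally far along at the transition state of the ethyl member, and C5-H5 and O6-H6 are about equally far along at the transition state of the hydrogen member. On position along the path, the transition state is late in both members.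

Where does each step end? Computed end to end, the reaction energy in electronic energy between the minima at the two ends of the path at ωB97M-V/def2-TZVP//B3LYP-D3(BJ)/def2-SVP in the gas phase for the ethyl member, 50.5 kcal/mol, is lower than that for the hydrogen member, 56.0 kcal/mol.

Finally, the geometry's own level. The ethyl member has a barrier of 81.8 kcal/mol in electronic energy above the minimum at the reactant end of the path at B3LYP-D3(BJ)/def2-SVP in the gas phase for the ethyl member. The hydrogen member has a barrier of 83.9 kcal/mol in electronic energy above the minimum at the reactant end of the path at B3LYP-D3(BJ)/def2-SVP in the gas phase for the hydrogen member.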